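`C[B:3](C)[CH2:2][C:8](C1CC1)=[O:7]`

The boron atom B3 carries two methyl groups and is bonded to the methylene carbon C2. C2 is bonded to the carbonyl carbon C8, which bears a cyclopropyl ring and a double bond to O7. Boron and oxygen stand at the two ends of a chain of four atoms: B3, C2, C8 and O7. The step as drawn is `C[B:3](C)[CH2:2][C:8](C1CC1)=[O:7]>>C[B:3](C)[O:7][C:8](C1CC1)=[CH2:2]`. As drawn, from left to right, this step is a 1,3-shift of boron from carbon to oxygen in an alpha-boryl ketone. On the right-hand side B3 still carries its two methyl groups, and the cyclopropyl ring still stands on C8. B3-O7 forms and B3-C2 breaks in the same step. C2-C8 rises to a double bond, and C8-O7 drops to a single bond.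

The saddle point and the minima on both sides were optimised at B3LYP-D3(BJ)/def2-SVP in the gas phase, and every other level named here is a single point on those geometries. Two questions stand open. How high is the barrier for this shift, and what energy separates the two sides? How far do these numbers differ from level to level?

Unless something else is named, an energy here is an electronic energy at B3LYP-D3(BJ)/def2-SVP in the gas phase, and a barrier is counted from the reactant at its lowest located minimum. For the step at hand the calculation finds a barrier of 11.1 kcal/mol in electronic energy above the reactant at its lowest located minimum at B3LYP-D3(BJ)/def2-SVP in the gas phase. The balance between the two sides comes to a -16.2 kcal/mol reaction energy in electronic energy between the separate, relaxed molecules of the two sides at B3LYP-D3(BJ)/def2-SVP in the gas phase.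

The dispersion term is the next thing to examine. With that term left out, the calculation on the same geometries yields a barrier of 10.7 kcal/mol in electronic energy above the reactant at its lowest located minimum at B3LYP/def2-SVP//B3LYP-D3(BJ)/def2-SVP in the gas phase. For the two sides it has a -16.5 kcal/mol reaction energy in electronic energy between the separate, relaxed molecules of the two sides at B3LYP/def2-SVP//B3LYP-D3(BJ)/def2-SVP in the gas phase. What does the term do to the barrier? At B3LYP-D3(BJ)/def2-SVP, in electronic energy, the D3(BJ) dispersion term moves the barrier, counted from the reactant at its lowest located minimum, by 0.4 kcal/mol, which counts as about the same.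

Staying with the same basis set, the next level changes the functional and yields a barrier of 11.2 kcal/mol in electronic energy above the reactant at its lowest located minimum at ωB97X-D/def2-SVP//B3LYP-D3(BJ)/def2-SVP in the gas phase. For the two sides it has a -13.9 kcal/mol reaction energy in electronic energy between the separate, relaxed molecules of the two sides at ωB97X-D/def2-SVP//B3LYP-D3(BJ)/def2-SVP in the gas phase. Going from B3LYP-D3(BJ)/def2-SVP to ωB97X-D/def2-SVP//B3LYP-D3(BJ)/def2-SVP, in electronic energy in the gas phase, moves the barrier, counted from the reactant at its lowest located minimum, by 0.1 kcal/mol, which counts as about the same.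

That functional then moves to the second basis set of the series, which brings a barrier of 11.9 kcal/mol in electronic energy above the reactant at its lowest located minimum at ωB97X-D/def2-TZVP//B3LYP-D3(BJ)/def2-SVP in the gas phase. The balance of the two sides there is a -13.4 kcal/mol reaction energy in electronic energy between the separate, relaxed molecules of the two sides at ωB97X-D/def2-TZVP//B3LYP-D3(BJ)/def2-SVP in the gas phase. Going from B3LYP-D3(BJ)/def2-SVP to ωB97X-D/def2-TZVP//B3LYP-D3(BJ)/def2-SVP, in electronic energy in the gas phase, moves the barrier, counted from the reactant at its lowest located minimum, by 0.8 kcal/mol, which counts as about the same.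

Two further functionals stand on that second basis set. The calculation with the first of them comes to a barrier of 9.0 kcal/mol in electronic energy above the reactant at its lowest located minimum at M06-2X/def2-TZVP//B3LYP-D3(BJ)/def2-SVP in the gas phase. Its counterpart for the two sides is a -17.8 kcal/mol reaction energy in electronic energy between the separate, relaxed molecules of the two sides at M06-2X/def2-TZVP//B3LYP-D3(BJ)/def2-SVP in the gas phase. Going from B3LYP-D3(BJ)/def2-SVP to M06-2X/def2-TZVP//B3LYP-D3(BJ)/def2-SVP, in electronic energy in the gas phase, lowers the barrier, counted from the reactant at its lowest located minimum, by 2.1 kcal/mol.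

The remaining level supplies a barrier of 9.4 kcal/mol in electronic energy above the reactant at its lowest located minimum at ωB97M-V/def2-TZVP//B3LYP-D3(BJ)/def2-SVP in the gas phase. For the two sides it has a -15.3 kcal/mol reaction energy in electronic energy between the separate, relaxed molecules of the two sides at ωB97M-V/def2-TZVP//B3LYP-D3(BJ)/def2-SVP in the gas phase. Going from B3LYP-D3(BJ)/def2-SVP to ωB97M-V/def2-TZVP//B3LYP-D3(BJ)/def2-SVP, in electronic energy in the gas phase, lowers the barrier, counted from the reactant at its lowest located minimum, by 1.7 kcal/mol.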